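Bonds to make and break, read off `[BH3-:5][NH3+:9].C[C:2](CF)=[O:7]>>[BH2:5][NH2:9].C[C@H:2](CF)[OH:7]`: H9-O7 forms, H5-C2 forms, H9-N9 breaks, B5-H5 breaks. Two partners go in. `[BH3-:5][NH3+:9]` has boron B5 joined to nitrogen N9, three hydrogens on each of the two atoms, a formal minus on B5 and a formal plus on N9. H5 is one of the boron hydrogens and H9 one of the nitrogen hydrogens. `C[C:2](=[O:7])CF` is a ketone: C2 carries the carbonyl oxygen O7, a methyl group and a fluoromethyl group.

Follow the two hydrogens. H5 leaves boron and ends on the carbonyl carbon C2; H9 leaves nitrogen and ends on the carbonyl oxygen O7. Both hydrogens move in the same step. With the former H5 on C2 and the former H9 on O7, C2-O7 drops to a single bond and O7 is now a hydroxyl oxygen. C2 then has four different substituents (the former H5, the hydroxyl group, methyl, fluoromethyl), so the alcohol `C[C@@H](O)CF` has a stereocentre, and the drawing fixes one configuration. On the other side, `[BH2:5][NH2:9]` keeps B5 and N9 joined, now with two hydrogens on each atom and no formal charges. The drawing has a single line between B5 and N9 on both sides of the arrow. Net transfer: the boron-nitrogen partner gives up two hydrogens and the ketone takes up two. None of the bonds to the fluorine or the methyl group changes.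

What remains is how high the saddle point stands. Energies are electronic, at B3LYP-D3(BJ)/def2-SVP; the barrier is counted from the complex of the two partners; each number in a solvent rests on single points at the gas-phase geometries and is set against the gas phase; 0.5 kcal/mol or less counts as about the same. For this double hydrogen transfer the calculation finds a barrier of 12.9 kcal/mol in the gas phase. The fluorine stands on the methylene carbon joined to C2. In acetonitrile the conductor-like model raises the barrier by 2.8 kcal/mol and SMD raises it by 4.3 kcal/mol. In toluene the conductor-like model raises the barrier by 1.6 kcal/mol and SMD raises it by 2.1 kcal/mol. In the conductor-like model the barrier comes out 1.2 kcal/mol higher in acetonitrile than in toluene. By charge is meant the IAO charge. The six named atoms are boron B5, nitrogen N9, their hydrogens H5 and H9, the carbonyl carbon C2 and the carbonyl oxygen O7; at them H9-O7 and H5-C2 form, H9-N9 and B5-H5 break, and C2-O7 drops to a single bond. At the transition state the named atoms bear about as much charge, signs aside, as at the reactant end of the path. Take 100 steps computed alike whose named atoms bear about as much charge, signs aside, at the transition state: acetonitrile in the conductor-like model lowers the barrier in 48 of them, leaves it about the same in 35 and raises it in 17; this step is among the 17 with the higher barrier; in SMD acetonitrile raises this step's barrier.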